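Which bonds change in `c1cc[c:6]([O:4][C:3](c2ccoc2)=[S:7])cc1>>c1cc[c:6]([S:7][C:3](c2ccoc2)=[O:4])cc1`, and how large is its barrier? In the reactant `[S:7]=[C:3]([O:4][c:6]1ccccc1)c1ccoc1`, C3 has three neighbours: S7 through a double bond, O4 through a single bond, and a ring carbon of an unsubstituted furan, one that has no bond to the ring oxygen. O4 bears, besides C3, an unsubstituted phenyl ring, attached at its ring carbon C6, and S7 bears nothing beyond C3. The step drawn here, read from left to right, is a 1,3 shift of an aryl group from oxygen to sulfur in O-aryl thiono compounds. The atoms C6, O4, C3 and S7 form an open chain, and the step joins its two ends. The C6-S7 bond forms and the C6-O4 bond breaks, so the phenyl ring passes from O4 to S7. Along the same chain, O4-C3 rises to a double bond and C3-S7 drops to a single bond. In the product `[O:4]=[C:3]([S:7][c:6]1ccccc1)c1ccoc1`, C3 is a carbonyl carbon with O4 as its carbonyl oxygen, and S7 now bears two carbons, C3 and C6. Both barriers are electronic energies in the gas phase, counted from the reactant at its lowest located minimum, on geometries from B3LYP-D3(BJ)/def2-SVP. This step's barrier is 42.8 kcal/mol at B3LYP/def2-SVP and 42.5 kcal/mol at B3LYP-D3(BJ)/def2-SVP: it moves by -0.3 kcal/mol. Eight of ten of the 253 steps of its class computed alike show a move between -0.5 kcal/mol and +0.3 kcal/mol, with a median of -0.2 kcal/mol: this step lies inside that span. In the median the class hardly moves, by -0.2 kcal/mol: what matters is the allowance; the barrier at B3LYP-D3(BJ)/def2-SVP of a next step computed alike is estimated by its barrier at B3LYP/def2-SVP with the class's median added, give or take 0.5 kcal/mol: eight of ten or more of the counted steps lay inside. With no median added, this step's two barriers, 42.8 kcal/mol and 42.5 kcal/mol, are 0.3 kcal/mol apart; the sum comes to 42.6 kcal/mol with the median, 0.1 kcal/mol away: within the allowance. This step belongs to the 253 steps counted.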